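In the reaction `F[C:8](=[CH2:6])[CH:4]=[O:3].C1CO[CH:7]=[CH:9]C1>>F[C:8]1=[CH:4][O:3][C@H:9]2CCCO[C@H:7]2[CH2:6]1`, fluorine sits on C8 of the open-chain reactant, and C8 is flanked by the methylene end C6, to which it is double-bonded, and by the aldehyde carbon C4, which carries O3 as its carbonyl oxygen. The four atoms C6, C8, C4 and O3 thus form an unbroken chain with a double bond at each end. The second reactant is a six-membered ring holding one oxygen and one carbon-carbon double bond, C7-C9. The ring oxygen is bonded directly to C7, whereas C9 has a ring methylene group as its neighbour, so the two ends of that double bond differ: one carries oxygen, the other carbon. Each of C7 and C9 bears one hydrogen.

Across the arrow, C6 is joined to C7, the carbon next to the ring oxygen, and O3 is joined to C9. Two bonds form in the same step, C6-C7 and O3-C9, and they tie the two ends of the chain to the two ends of the ring double bond. The drawn product keeps one carbon-carbon double bond, now between C8 and C4, with fluorine still on C8, and O3 has become an ether oxygen. The new ring as drawn holds six atoms, O3, C4, C8, C6, C7 and C9, and it shares the edge C7-C9 with the original oxygen ring. C7 and C9 are drawn as stereocentres, each with its configuration specified. At the saddle point the reacting atoms form a ring of six atoms, and the shape of the transition state is exo.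

Each number in a solvent rests on single points at the gas-phase geometries, in electronic energy at B3LYP-D3(BJ)/def2-SVP, and is set against the gas phase; the barrier is counted from the complex of the two partners; up to 0.5 kcal/mol counts as about the same. For this saddle point the calculation arrives at a barrier of 30.8 kcal/mol in the gas phase. With the conductor-like model, acetonitrile lowers the barrier by 0.8 kcal/mol; toluene lowers it by 0.4 kcal/mol: the second counts as about the same as in the gas phase. With SMD, acetonitrile lowers the barrier by 1.0 kcal/mol; toluene lowers it by 0.5 kcal/mol: the second counts as about the same as in the gas phase. Which of the two continuum models is used, the conductor-like one or SMD, moves the barrier by no more than 0.5 kcal/mol for either solvent.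

Charges are IAO charges. As drawn, the labelled atoms are the chain atoms C6, C8, C4 and O3 and the ring carbons C7 and C9: C6-C7 forms, O3-C9 forms, C8-C4 rises to a double bond, C6-C8 drops to a single bond, C4-O3 drops to a single bond and C7-C9 drops to a single bond. At the transition state the labelled atoms bear 0.32 e less charge, signs aside, than at the reactant end of the path. In every 100 steps computed alike whose labelled atoms bear over 0.10 e less charge, signs aside, at the transition state, acetonitrile in the conductor-like model lowers the barrier in 31, raises it in 33 and leaves it about the same in 36: this step belongs to the 31 with the lower barrier; in SMD acetonitrile lowers this step's barrier.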